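Notes to self on `C[c:8]1ocn[cH:2]1>>C[C@H:8]1OC=[N+]=[C-:2]1`. Start with what is drawn. The reactant `C[c:8]1[cH:2]nco1` is a five-membered ring holding one oxygen and one nitrogen. C8 carries the methyl group and is bonded to the ring oxygen and to C2. C2 carries H2 and is bonded to the ring nitrogen. So the two reacting carbons are neighbours in the ring, one next to oxygen, one next to nitrogen.

In the product `C[C@@H:8]1[C-:2]=[N+]=CO1`, the former H2 sits on C8, which now has four different partners: methyl, the former H2, the oxygen and C2. C2 has no hydrogen left and is drawn with a negative formal charge, and the nitrogen beside it is drawn with a positive one and two double bonds. Reading the bonds: C2-H2 breaks and C8-H2 forms. The hydrogen moves from one carbon to the adjacent one, so at the saddle point the reacting atoms C2, H2 and C8 make a ring of three atoms.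

The saddle point and the minima on both sides of it were optimised at B3LYP-D3(BJ)/def2-SVP; the other levels are single points on those structures. Questions to keep open: how high is the climb for this hydrogen shift, and how much does the number move when the level is changed?

Convention for what comes next: the level is B3LYP-D3(BJ)/def2-SVP in the gas phase and the energies are given in electronic energy, unless something else is named; a barrier is counted from the minimum at the reactant end of the path.

Shifts go ahead of the barriers. Taking the dispersion term on its own, at B3LYP-D3(BJ)/def2-SVP, in electronic energy, the D3(BJ) dispersion term moves the barrier, counted from the minimum at the reactant end of the path, by 0.1 kcal/mol, which counts as about the same. For the remaining level, the calculation gives that going from B3LYP-D3(BJ)/def2-SVP to ωB97M-V/def2-TZVP//B3LYP-D3(BJ)/def2-SVP, in electronic energy in the gas phase, lowers the barrier, counted from the minimum at the reactant end of the path, by 5.2 kcal/mol.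

Now the barriers themselves. According to the calculation, keeping the structures of the saddle point and of the minima on both sides as B3LYP-D3(BJ)/def2-SVP gave them, the barrier in electronic energy above the minimum at the reactant end of the path in the gas phase is 80.7 kcal/mol at B3LYP-D3(BJ)/def2-SVP, 80.8 kcal/mol at B3LYP/def2-SVP and 75.5 kcal/mol at ωB97M-V/def2-TZVP.

Reaction energies, same order of levels. The geometry's own level gives a reaction energy in electronic energy between the minima at the two ends of the path at B3LYP-D3(BJ)/def2-SVP in the gas phase that comes to 70.1 kcal/mol. With the dispersion term left out the calculation gives a reaction energy in electronic energy between the minima at the two ends of the path at B3LYP/def2-SVP//B3LYP-D3(BJ)/def2-SVP in the gas phase that comes to 70.6 kcal/mol. The remaining single point gives a reaction energy in electronic energy between the minima at the two ends of the path at ωB97M-V/def2-TZVP//B3LYP-D3(BJ)/def2-SVP in the gas phase that comes to 65.4 kcal/mol.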